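Three bonds have to be made or broken in `Cc1cc(C)c[n:6]c1.[CH2:1]1[O:4][O:2]1>>Cc1cc(C)c[n+:6]([O-:4])c1.[CH2:1]=[O:2]`: N6-O4 forms, O4-O2 breaks and O4-C1 breaks. O2-C1 rises to a double bond. The step drawn here, read from left to right, is an oxidation of a pyridine at nitrogen to its N-oxide by a dioxirane. The three-membered ring of `[CH2:1]1[O:4][O:2]1` holds C1, O2 and O4. In `Cc1cc(C)c[n+:6]([O-:4])c1`, O4 stands on N6, with a formal plus charge on N6 and a formal minus charge on O4, and C1 and O2 remain as `C=O`.

The saddle point and the minima on both sides were optimised at B3LYP-D3(BJ)/def2-SVP, and every other level here is a single point on those geometries. Two things have to be known before any figure is trusted. How high does the saddle point stand? And how much of that figure belongs to the level?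

Here the level is B3LYP-D3(BJ)/def2-SVP in the gas phase, energies are told in electronic energy and a barrier is measured from the separated molecules, save where something else is named. The calculation finds a barrier that comes to 8.6 kcal/mol above the separated molecules, in electronic energy at B3LYP-D3(BJ)/def2-SVP in the gas phase. What remains once the dispersion term is taken away? That single point shows a barrier that comes to 11.7 kcal/mol above the separated molecules, in electronic energy at B3LYP/def2-SVP//B3LYP-D3(BJ)/def2-SVP in the gas phase. What does a change of basis set bring, with the dispersion term kept? Here the answer is a barrier that comes to 8.7 kcal/mol above the separated molecules, in electronic energy at B3LYP-D3(BJ)/6-31G(d)//B3LYP-D3(BJ)/def2-SVP in the gas phase. And what of a different density functional, tried on two basis sets? One single point yields a barrier that comes to 22.8 kcal/mol above the separated molecules, in electronic energy at M06-2X/6-31G(d)//B3LYP-D3(BJ)/def2-SVP in the gas phase. Its partner yields a barrier that comes to 19.8 kcal/mol above the separated molecules, in electronic energy at M06-2X/6-311+G(d,p)//B3LYP-D3(BJ)/def2-SVP in the gas phase. The remaining single point comes out as a barrier that comes to 12.9 kcal/mol above the separated molecules, in electronic energy at PBE0-D3(BJ)/def2-TZVP//B3LYP-D3(BJ)/def2-SVP in the gas phase.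

Now the two ends of the path. How do the two sides of the step stand to each other, and does the answer hold from level to level? The reference value is a reaction energy that comes to -34.8 kcal/mol between the separate, relaxed molecules of the two sides, in electronic energy at B3LYP-D3(BJ)/def2-SVP in the gas phase. Beside it stand a reaction energy that comes to -34.1 kcal/mol between the separate, relaxed molecules of the two sides, in electronic energy at B3LYP/def2-SVP//B3LYP-D3(BJ)/def2-SVP in the gas phase and a reaction energy that comes to -30.5 kcal/mol between the separate, relaxed molecules of the two sides, in electronic energy at B3LYP-D3(BJ)/6-31G(d)//B3LYP-D3(BJ)/def2-SVP in the gas phase. The next pair of single points brings a reaction energy that comes to -24.9 kcal/mol between the separate, relaxed molecules of the two sides, in electronic energy at M06-2X/6-31G(d)//B3LYP-D3(BJ)/def2-SVP in the gas phase and a reaction energy that comes to -29.4 kcal/mol between the separate, relaxed molecules of the two sides, in electronic energy at M06-2X/6-311+G(d,p)//B3LYP-D3(BJ)/def2-SVP in the gas phase. The remaining one brings a reaction energy that comes to -31.2 kcal/mol between the separate, relaxed molecules of the two sides, in electronic energy at PBE0-D3(BJ)/def2-TZVP//B3LYP-D3(BJ)/def2-SVP in the gas phase.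

A sceptic still asks for each barrier's distance from the geometry's own level. How large is each shift, and in which direction? At B3LYP-D3(BJ)/def2-SVP, in electronic energy, the D3(BJ) dispersion term lowers the barrier, counted from the separated molecules, by 3.1 kcal/mol. For the change of basis set, going from B3LYP-D3(BJ)/def2-SVP to B3LYP-D3(BJ)/6-31G(d)//B3LYP-D3(BJ)/def2-SVP, in electronic energy in the gas phase, moves the barrier, counted from the separated molecules, by 0.1 kcal/mol: the two values count as about the same. Next, going from B3LYP-D3(BJ)/def2-SVP to M06-2X/6-31G(d)//B3LYP-D3(BJ)/def2-SVP, in electronic energy in the gas phase, raises the barrier, counted from the separated molecules, by 14.2 kcal/mol. For the partner of that single point, going from B3LYP-D3(BJ)/def2-SVP to M06-2X/6-311+G(d,p)//B3LYP-D3(BJ)/def2-SVP, in electronic energy in the gas phase, raises the barrier, counted from the separated molecules, by 11.2 kcal/mol. And for the remaining single point, going from B3LYP-D3(BJ)/def2-SVP to PBE0-D3(BJ)/def2-TZVP//B3LYP-D3(BJ)/def2-SVP, in electronic energy in the gas phase, raises the barrier, counted from the separated molecules, by 4.3 kcal/mol.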